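The question is how the step `C[O:7][C:3]CF.C1CC1[SiH3:9]>>C[O:7][C@@H:3](CF)[SiH2:9]C1CC1` runs from its reactant end to its product end: which bonds change, where the transition state lies and how high the barrier stands. Two bonds have to be made, C3-Si9 and C3-H9, and one has to be broken, Si9-H9. In `C[O:7][C:3]CF`, C3 is bonded to O7 of the methoxy group and to the carbon of the fluoromethyl group, and to nothing else. In `C1CC1[SiH3:9]`, Si9 carries the cyclopropyl group and its hydrogens, and H9 is one of these hydrogens. In `C[O:7][C@@H:3](CF)[SiH2:9]C1CC1`, C3 carries O7, the fluoromethyl carbon, Si9 and the former H9, and Si9 still carries the cyclopropyl group. Both new bonds therefore end on C3, and H9 changes its place from Si9 to C3. The three-membered ring is drawn alike on both sides, and the fluorine and the methyl group of the methoxy group stay where they are drawn.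

As drawn, from left to right, this step is an insertion of a singlet carbene into the Si-H bond of a hydrosilane.

All the drawn change sits on three atoms: C3, Si9 and H9. For the path, energies are given in electronic energy at B3LYP-D3(BJ)/def2-SVP in the gas phase and a barrier is counted from the complex of the two partners, unless something else is named. Throughout, the bond orders are of Wiberg's kind, in the IAO basis.

Look at C3 and Si9, then at C3 and H9, and then at the Si9-H9 bond. In the calculation, once 2% of the stretch of the path in which the bonds change lies behind, the electronic energy at B3LYP-D3(BJ)/def2-SVP in the gas phase has come to 0.8 kcal/mol above the complex of the two partners; C3-Si9 measures 2.76 Å (bond order 0.12), C3-H9 measures 2.40 Å (0.03), Si9-H9 measures 1.50 Å (0.90).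

Where does the transition state lie? The transition state lies at 39% of the stretch of the path in which the bonds change. What do C3-Si9, C3-H9 and Si9-H9 look like at that point? Once 39% of the stretch of the path in which the bonds change lies behind, the electronic energy at B3LYP-D3(BJ)/def2-SVP in the gas phase has come to 1.7 kcal/mol above the complex of the two partners; C3-Si9 measures 2.41 Å (bond order 0.28), C3-H9 measures 2.11 Å (0.11), Si9-H9 measures 1.53 Å (0.80).

How high is the barrier? The step has a barrier of 1.7 kcal/mol in electronic energy above the complex of the two partners at B3LYP-D3(BJ)/def2-SVP in the gas phase. Beside it stands a barrier of 2.0 kcal/mol in electronic energy above the complex of the two partners at ωB97M-V/def2-TZVP//B3LYP-D3(BJ)/def2-SVP in the gas phase. Is this transition state early or late? Early or late is judged here by the bond orders: on average the three forming and breaking bonds have come 18% of their way at the transition state (early under 40%, late over 60%), which makes it early; the place on the way, in per cent of the stretch, is a second measure. Along the path the bonds change in one stage.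

Now turn to Si9-H9, the bond that has to break, and to C3-H9 and C3-Si9, the two that have to form. Then, once 77% of the stretch of the path in which the bonds change lies behind, the electronic energy at B3LYP-D3(BJ)/def2-SVP in the gas phase has come to 7.0 kcal/mol below the complex of the two partners; C3-Si9 measures 2.07 Å (bond order 0.61), C3-H9 measures 1.49 Å (0.54), Si9-H9 measures 1.72 Å (0.34).

At 77% of that stretch the path is not yet at its end: the energy there lies 61.9 kcal/mol above the minimum at the product end of the path. The calculation puts the step at a reaction energy of -68.9 kcal/mol in electronic energy between the minima at the two ends of the path at B3LYP-D3(BJ)/def2-SVP in the gas phase.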